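Start with the drawn reactant, `c1cc([C:4]2=[CH:9][C@@H:2]3O[C@H:5]2[CH:7]=[CH:8]3)co1`. Its oxygen bridges C2 and C5, and each of these two bridgehead carbons holds one hydrogen. Two carbon bridges join the same bridgeheads. One is the double bond between C7 and C8, with a hydrogen on each carbon. The other is the double bond between C4 and C9, where C9 has a hydrogen and C4 bears a furyl group. C4 is bonded to C5, C9 to C2, C7 to C5 and C8 to C2.

Which bonds can go? Each path cuts one of the two carbon bridges away from the bridgeheads. Path 1 runs `c1cc([C:4]2=[CH:9][C@@H:2]3O[C@H:5]2[CH:7]=[CH:8]3)co1>>o1[cH:5][cH:7][cH:8][cH:2]1.c1cc([C:4]#[CH:9])co1`. Here C5-C4 and C2-C9 break, and C4 and C9 leave in the alkyne `C#Cc1ccoc1`, while the oxygen stays with C2, C5, C7 and C8 in the furan `c1ccoc1`. Path 2 runs `c1cc([C:4]2=[CH:9][C@@H:2]3O[C@H:5]2[CH:7]=[CH:8]3)co1>>[CH:8]#[CH:7].c1cc(-[c:4]2[cH:5]o[cH:2][cH:9]2)co1`. Here C5-C7 and C2-C8 break, and C7 and C8 leave as acetylene, `C#C`, while the oxygen stays with C2, C5, C4 and C9 in a new furan ring, which is linked to the old one in `c1cc(-c2ccoc2)co1`.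

What would one expect from these structures? The forecaster reasoned that an aryl group on a carbon losing a bond should stabilise the transition state by conjugation. It reasoned that the furyl group on C4 would do this on path 1. The forecaster thought that the same group would be a spectator on path 2. The forecaster argued that bare acetylene would give a less favourable product side than an alkyne conjugated to its furyl ring. It judged that the transition state would feel that product stability. The forecaster expected that path 1 would have the lower barrier.

Unless something else is named, an energy here is an electronic energy at ωB97M-V/def2-TZVP on geometries from B3LYP-D3(BJ)/def2-SVP in the gas phase, and a barrier is counted from the reactant at its lowest located minimum. The blind forecast that path 1 would have the lower barrier does not hold: the barrier in electronic energy above the reactant at its lowest located minimum at ωB97M-V/def2-TZVP//B3LYP-D3(BJ)/def2-SVP in the gas phase on path 2, 42.9 kcal/mol, and that on path 1, 42.6 kcal/mol, are about the same.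

Turn now to the two saddle points, with C5-C4 and C2-C9 on one side and C5-C7 and C2-C8 on the other. The bond orders are of Wiberg's kind, in the IAO basis, at B3LYP-D3(BJ)/def2-SVP. On path 1, C5-C4 stands at 66% of its change in bond order at the transition state of path 1, and C2-C9 stands at 53% of its change in bond order. On path 2, C5-C7 stands at 57% of its change in bond order at the transition state of path 2, and C2-C8 stands at 62% of its change in bond order.

How far apart do the two barriers lie? The barrier in electronic energy above the reactant at its lowest located minimum at ωB97M-V/def2-TZVP//B3LYP-D3(BJ)/def2-SVP in the gas phase of path 1 and that of path 2 lie 0.3 kcal/mol apart, which counts as about the same. Path 1 and path 2 lie too close to name a winner.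

Does the mean progress of the breaking bonds tell the two transition states apart? The mean share of their change in bond order that the two breaking bonds have made at the transition state of path 2, 60%, and that at the transition state of path 1, 59%, are about the same.

How evenly do the two breaking bonds move on each path? The synchronicity at the transition state of path 1, 0.89, is smaller than that at the transition state of path 2, 0.96.

Where do the saddle points sit along their paths? The transition state is central in both paths.

What of the two product sides? Each path ends in two separate molecules, and the reaction energy in electronic energy between the separate, relaxed molecules of the two sides at ωB97M-V/def2-TZVP//B3LYP-D3(BJ)/def2-SVP in the gas phase on path 1, 14.5 kcal/mol, is lower than that on path 2, 17.1 kcal/mol.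

A final pair of barriers completes the comparison: the barrier in electronic energy above the reactant at its lowest located minimum at B3LYP-D3(BJ)/def2-SVP in the gas phase on path 1, 37.0 kcal/mol, is lower than that on path 2, 38.1 kcal/mol.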